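On the board: `[N-:3]=[N+:9]=[O:6].c1ccc(CC[C:4]#[CH:5])cc1>>c1ccc(CC[c:4]2[n:3][n:9][o:6][cH:5]2)cc1`. C4 carries a two-carbon chain that ends in a phenyl ring, and C5 carries a hydrogen. In the other partner, N3 is the terminal nitrogen, N9 stands in the middle and O6 is the far end. O6-C5 forms and N3-C4 forms, so a ring of five atoms closes. As drawn, from left to right, this step is a 1,3-dipolar cycloaddition of nitrous oxide to an alkyne.

What should we make of this from the structures alone? The forecaster reasoned that nitrous oxide was a sluggish partner. It thought that bending a linear and very stable molecule should cost a good deal before the new bonds pay back. The forecaster judged that the phenyl ring at the end of the chain could not conjugate with the triple bond. It expected nothing in the substituents to lower the intrinsic barrier much. The forecaster reasoned that the step traded two pi bonds for two new sigma bonds and a ring with some delocalization, so it should run clearly downhill. It expected the new ring to be weakly stabilized, which would temper the energy released.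

Now we fix our convention: energies are given in electronic energy at ωB97M-V/def2-TZVP//B3LYP-D3(BJ)/def2-SVP in the gas phase and a barrier is counted from the separated molecules, unless something else is named. The calculation gives a barrier of 28.5 kcal/mol above the separated molecules, in electronic energy at ωB97M-V/def2-TZVP//B3LYP-D3(BJ)/def2-SVP in the gas phase. The blind forecast of 28.0 kcal/mol for the barrier in electronic energy above the separated molecules at ωB97M-V/def2-TZVP//B3LYP-D3(BJ)/def2-SVP in the gas phase turned out 0.5 kcal/mol too low, which counts as a hit.

We keep this saddle point and walk through the kinds of energy. With the zero-point term we write a barrier of 29.3 kcal/mol above the separated molecules, in electronic energy with zero-point energy at ωB97M-V/def2-TZVP//B3LYP-D3(BJ)/def2-SVP in the gas phase. Enthalpy brings us to a barrier of 28.6 kcal/mol above the separated molecules, in enthalpy at ωB97M-V/def2-TZVP//B3LYP-D3(BJ)/def2-SVP in the gas phase. For free energy we put down a barrier of 40.1 kcal/mol above the separated molecules, in free energy (harmonic, 1 atm) at ωB97M-V/def2-TZVP//B3LYP-D3(BJ)/def2-SVP in the gas phase.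

The treatment of low modes after Grimme places each vibration's entropy between that of a harmonic oscillator and that of a free rotor, closer to the rotor the softer the vibration, while zero-point energy and enthalpy stay harmonic. With that treatment we reach a barrier of 40.7 kcal/mol above the separated molecules, in free energy (low modes after Grimme, 1 atm) at ωB97M-V/def2-TZVP//B3LYP-D3(BJ)/def2-SVP in the gas phase. Changing the standard state, we note a barrier of 38.2 kcal/mol above the separated molecules, in free energy (harmonic, 1 M) at ωB97M-V/def2-TZVP//B3LYP-D3(BJ)/def2-SVP in the gas phase. Beside it we write a barrier of 38.8 kcal/mol above the separated molecules, in free energy (low modes after Grimme, 1 M) at ωB97M-V/def2-TZVP//B3LYP-D3(BJ)/def2-SVP in the gas phase.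

Next we leave the geometries alone and change the level. With the saddle point and the minima on both sides kept as optimised at B3LYP-D3(BJ)/def2-SVP, the barrier in electronic energy above the separated molecules in the gas phase comes to 23.3 kcal/mol at B3LYP-D3(BJ)/def2-SVP, 28.8 kcal/mol at ωB97X-D/6-311+G(d,p), 27.9 kcal/mol at ωB97X-D/def2-SVP, 31.6 kcal/mol at ωB97X-D/def2-TZVP and 28.5 kcal/mol at ωB97M-V/def2-TZVP. Read as a shift, going from B3LYP-D3(BJ)/def2-SVP to ωB97X-D/def2-SVP//B3LYP-D3(BJ)/def2-SVP, in electronic energy in the gas phase, raises the barrier, counted from the separated molecules, by 4.6 kcal/mol. In the same way, going from B3LYP-D3(BJ)/def2-SVP to ωB97X-D/6-311+G(d,p)//B3LYP-D3(BJ)/def2-SVP, in electronic energy in the gas phase, raises the barrier, counted from the separated molecules, by 5.5 kcal/mol. Last, going from B3LYP-D3(BJ)/def2-SVP to ωB97X-D/def2-TZVP//B3LYP-D3(BJ)/def2-SVP, in electronic energy in the gas phase, raises the barrier, counted from the separated molecules, by 8.3 kcal/mol.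

Where does the step lead? The path ends at a reaction energy that comes to -37.4 kcal/mol between the minima at the two ends of the path, in electronic energy at B3LYP-D3(BJ)/def2-SVP in the gas phase. We also write a reaction energy that comes to -39.4 kcal/mol between the minima at the two ends of the path, in electronic energy at ωB97M-V/def2-TZVP//B3LYP-D3(BJ)/def2-SVP in the gas phase. The separate molecules give a reaction energy that comes to -46.5 kcal/mol between the separate, relaxed molecules of the two sides, in electronic energy at ωB97M-V/def2-TZVP//B3LYP-D3(BJ)/def2-SVP in the gas phase. The blind forecast of -40.0 kcal/mol for the reaction energy in electronic energy between the separate, relaxed molecules of the two sides at ωB97M-V/def2-TZVP//B3LYP-D3(BJ)/def2-SVP in the gas phase turned out 6.5 kcal/mol too high.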